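`C=CC[N+:1](=[CH2:3])[O-:8].C1CC1[CH:4]=[CH2:2]`

I start with the bonds. C3-C4 forms. O8-C2 forms. Those are the two new bonds, and nothing is marked as breaking outright.

Now the partners. One is `C=CC[N+:1](=[CH2:3])[O-:8]`. N1 carries the positive formal charge, O8 the negative one, and C3 is a methylene end doubly bonded to N1. An allyl group hangs on N1 and takes no part. The other partner is `C1CC1[CH:4]=[CH2:2]`. C4 bears the cyclopropyl group, C2 is the terminal methylene.

I join them. C3 goes to the substituted carbon C4. O8 goes to the terminal carbon C2. C3-N1 drops to a single bond. C4-C2 drops to a single bond. The formal charges on N1 and O8 vanish. I write the product as `C=CC[N:1]1[CH2:3][C@H:4](C2CC2)[CH2:2][O:8]1`. Its new ring holds N1, C3, C4, C2 and O8, so five atoms as drawn, with the cyclopropyl group on C4, next to C3.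

At the saddle point the reacting atoms form a ring of five atoms, and the approach is endo. All geometries, the saddle point and the minima on both sides, come from B3LYP-D3(BJ)/def2-SVP. Every other level is a single point on those geometries.

Now I need energies, so I fix the convention: what follows is electronic energy at B3LYP-D3(BJ)/def2-SVP in the gas phase wherever nothing else is named, with each barrier counted from the separated molecules.

How high is the climb at the geometry's own level? The calculation finds a 9.1 kcal/mol barrier in electronic energy above the separated molecules at B3LYP-D3(BJ)/def2-SVP in the gas phase. What does ring closure return? I get a reaction energy of -29.3 kcal/mol in electronic energy between the separate, relaxed molecules of the two sides at B3LYP-D3(BJ)/def2-SVP in the gas phase.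

What do the same geometries give elsewhere? I keep the name and change the basis set. That yields a 14.0 kcal/mol barrier in electronic energy above the separated molecules at B3LYP-D3(BJ)/def2-TZVP//B3LYP-D3(BJ)/def2-SVP in the gas phase. As a shift, set against B3LYP-D3(BJ)/def2-SVP, B3LYP-D3(BJ)/def2-TZVP//B3LYP-D3(BJ)/def2-SVP raises the barrier, counted from the separated molecules, by 4.9 kcal/mol, both in electronic energy in the gas phase. The reaction side comes as a reaction energy of -22.6 kcal/mol in electronic energy between the separate, relaxed molecules of the two sides at B3LYP-D3(BJ)/def2-TZVP//B3LYP-D3(BJ)/def2-SVP in the gas phase.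

Next level, same triple-zeta basis set. Here I read a 15.1 kcal/mol barrier in electronic energy above the separated molecules at M06-2X/def2-TZVP//B3LYP-D3(BJ)/def2-SVP in the gas phase. Set against B3LYP-D3(BJ)/def2-SVP, M06-2X/def2-TZVP//B3LYP-D3(BJ)/def2-SVP raises the barrier, counted from the separated molecules, by 6.0 kcal/mol, both in electronic energy in the gas phase. Beside it stands a reaction energy of -32.0 kcal/mol in electronic energy between the separate, relaxed molecules of the two sides at M06-2X/def2-TZVP//B3LYP-D3(BJ)/def2-SVP in the gas phase.

Next, still that basis set. On the same geometries I find a 14.3 kcal/mol barrier in electronic energy above the separated molecules at ωB97M-V/def2-TZVP//B3LYP-D3(BJ)/def2-SVP in the gas phase. Set against B3LYP-D3(BJ)/def2-SVP, ωB97M-V/def2-TZVP//B3LYP-D3(BJ)/def2-SVP raises the barrier, counted from the separated molecules, by 5.2 kcal/mol, both in electronic energy in the gas phase. For the products there is a reaction energy of -33.3 kcal/mol in electronic energy between the separate, relaxed molecules of the two sides at ωB97M-V/def2-TZVP//B3LYP-D3(BJ)/def2-SVP in the gas phase.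

Two levels remain, one name with two basis sets. With the Pople-type set, set against B3LYP-D3(BJ)/def2-SVP, ωB97X-D/6-311+G(d,p)//B3LYP-D3(BJ)/def2-SVP raises the barrier, counted from the separated molecules, by 4.5 kcal/mol, both in electronic energy in the gas phase. With the geometry's own basis set, set against B3LYP-D3(BJ)/def2-SVP, ωB97X-D/def2-SVP//B3LYP-D3(BJ)/def2-SVP raises the barrier, counted from the separated molecules, by 1.7 kcal/mol, both in electronic energy in the gas phase.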